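Two molecules are drawn, and the groups at their reacting atoms can be read from the drawing: `[CH3:8][OH:1].COC(OC)C(C)(C)[CH:9]=[O:6]>>[CH2:8]=[O:1].COC(OC)C(C)(C)[CH2:9][OH:6]`. The step drawn here, read from left to right, is an uncatalysed transfer of two hydrogens from an alcohol to a carbonyl group. The alcohol is methanol, `[CH3:8][OH:1]`. Its carbon C8 carries three hydrogens, H8 among them, and its oxygen O1 carries H1. The carbonyl partner is an aldehyde, `COC(OC)C(C)(C)[CH:9]=[O:6]`. Its carbon C9 bears one hydrogen and is double-bonded to O6. Next to C9 stands a carbon with two methyl groups, and that carbon is joined in turn to a carbon with two methoxy groups and one hydrogen. H8 passes from C8 to C9: H8-C8 breaks and H8-C9 forms. H1 passes from O1 to O6: O1-H1 breaks and H1-O6 forms. C8-O1 rises to a double bond, and the methanol side ends as formaldehyde, `[CH2:8]=[O:1]`. C9-O6 drops to a single bond. The aldehyde side ends as the alcohol `COC(OC)C(C)(C)[CH2:9][OH:6]`, with the former H8 on C9 and the former H1 on O6. Barriers are told in electronic energy, at B3LYP-D3(BJ)/def2-SVP; as its zero a barrier has the separated molecules; the structures are the gas-phase ones throughout, and a solvent model is laid on them in single-point calculations. From a conductor-like polarizable continuum model of acetonitrile to the SMD (solvation model based on density) continuum model of acetonitrile this step's barrier goes from 22.2 kcal/mol to 21.3 kcal/mol; that makes a shift of -0.9 kcal/mol. Across the 249 steps counted in this class, the median shift of the barrier is -0.8 kcal/mol; eight of ten lie between -1.0 kcal/mol and -0.5 kcal/mol; this step belongs to those counted and lies within that span. Where a further step of this class comes in, to get the barrier in the SMD model of acetonitrile, take 0.8 kcal/mol off the one in the conductor-like model of acetonitrile; the margin on that is 0.3 kcal/mol, the farthest that the span runs from its median; the margin is on the shift alone, not on how true either model is. Worked through for this step, 22.2 kcal/mol less 0.8 kcal/mol equals 21.4 kcal/mol, and the calculation in the SMD model of acetonitrile has 21.3 kcal/mol, so that 0.1 kcal/mol lies between the two, inside the margin; with nothing taken off the gap would be 0.9 kcal/mol. On the same geometries the more reliable ωB97M-V/def2-TZVP puts this step's gas-phase barrier 10.2 kcal/mol higher than B3LYP-D3(BJ)/def2-SVP does.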